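An acetyl group and a primary amide group sit on the reacting carbons of `C/[N+:6]([CH2-:5])=[CH:7]/[C:4](C)=O.NC(=O)[CH:1]=[CH2:2]>>C[N:6]1[CH2:5][C@@H:1](C(N)=O)[CH2:2][C@H:7]1[C:4](C)=O`. The step drawn here, read from left to right, is a 1,3-dipolar cycloaddition of an azomethine ylide to an alkene. The ylide, `C/[N+:6]([CH2-:5])=[CH:7]/[C:4](C)=O`, is an open chain of three atoms, C5, N6 and C7. N6 in the middle carries a methyl group and the formal positive charge, and it is doubly bonded to C7. C5 at one end is a methylene carbon with the formal negative charge and bears no substituent beyond its two hydrogens. C7 at the other end bears one hydrogen and the acetyl group, attached through the carbonyl carbon C4. The alkene, `NC(=O)[CH:1]=[CH2:2]`, offers two carbons. C1 bears one hydrogen and the primary amide group, and C2 is a terminal methylene carbon. The labels pair the ends of the two molecules: C7 meets C2 and C5 meets C1. Two bonds form, C7-C2 and C5-C1, both between carbons. C2-C1 and N6-C7 each drop to a single bond. The two formal charges of the ylide are gone in the product, `C[N:6]1[CH2:5][C@@H:1](C(N)=O)[CH2:2][C@H:7]1[C:4](C)=O`, a neutral five-membered ring of N6, C5, C1, C2 and C7. N6 is now a tertiary amine nitrogen with its methyl group, C1 holds the amide group and C7 the acetyl group, each on a stereocentre as drawn, and C5 and C2 are ring methylene carbons. The geometries come from B3LYP-D3(BJ)/def2-SVP; the barriers, electronic energies in the gas phase, count from the complex of the two partners. This step's numbers are for its exo transition state. Counted from the separated molecules this step's barrier at B3LYP-D3(BJ)/def2-SVP is negative, -6.2 kcal/mol: the two first bind to a complex 12.6 kcal/mol below them, and the saddle point still lies below where they started; so the barriers here count from that complex. Keep basis-set superposition in mind: with a double-zeta basis, partners that sit close use each other's basis functions, so the complex and the saddle point both come out a few kcal/mol too low relative to the separated molecules. This step's barrier is 6.4 kcal/mol at B3LYP-D3(BJ)/def2-SVP and 8.4 kcal/mol at ωB97M-V/def2-TZVP: it moves by +2.0 kcal/mol. Over 308 steps of the class, computed alike, that change has a median of +1.5 kcal/mol; its middle eight tenths run from +0.4 kcal/mol to +2.5 kcal/mol: this step lies inside that span. In eight of ten or more of these steps the class's median, added to the barrier at B3LYP-D3(BJ)/def2-SVP, gave the barrier at ωB97M-V/def2-TZVP to within 1.1 kcal/mol: on a next step of the class computed alike allow for that much. For this step too the sum came within the allowance: 7.9 kcal/mol, 0.5 kcal/mol from its barrier at ωB97M-V/def2-TZVP; with nothing added the two barriers lie 2.0 kcal/mol apart; this step is one of the 308 steps counted.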